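The forecaster thought of a ring closure on seeing the structures. It pictured the far carbon of the chain bending round to the middle carbon of the ketene. I want to retell that reasoning, then look for myself.

I read the drawing. The reactant is `C=C(C)[C:7](=[C:3]=O)[CH:2]=[C:5](C)C`. C7 bears an isopropenyl group. C5 bears two methyl groups. C3 bears the oxygen. The product is `C=C(C)[C:7]1=[CH:2][C:5](C)(C)[C:3]1=O`. Four atoms make the ring: C7, C2, C5 and C3. C5-C3 forms. C5-C2 drops to a single bond. C7-C2 rises to a double bond. C3-C7 drops to a single bond. That is the whole bookkeeping.

Now the barrier, as the forecaster saw it. The forecaster reasoned that the two methyl groups make the closing carbon a willing partner and favour the bent shape that closure needs. It reasoned that the ketene carbon would accept the incoming carbon readily. The forecaster argued that the isopropenyl group would stay conjugated in the ring, so that the barrier should stay moderate. The forecaster judged that the small size of the forming ring would push the cost up again.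

Then the look of the saddle point. The forecaster expected a new bond that is still long there. It expected the double bonds to be only partly shifted. The forecaster concluded that the geometry would sit between the open and the closed form, so it expected a central transition state.

I turn to the calculation, geometry to begin with. The saddle point shows C5-C3 at 2.06 Å at the transition state. How much of a bond is that? A word on the scale: bond orders are Wiberg bond orders in the IAO basis and charges are IAO charges, at B3LYP-D3(BJ)/def2-SVP on the data set's geometries. The calculation gives a C5-C3 bond order of 0.42 at the transition state. On its share of the change: C5-C3 has made 44% of its change in bond order.

The other three ring bonds come next. The calculation gives a C5-C2 bond order of 1.32, a C7-C2 bond order of 1.34 and a C3-C7 bond order of 1.30.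

What about the two carbons that meet? The calculation puts C5 with a charge of -0.02 e and C3 with a charge of 0.37 e.

Now I need energies. The convention comes before any of them: barriers are counted from the reactant as the data set optimised it on its own; unless something else is named they are given in electronic energy, in the gas phase, at B3LYP-D3/TZVP. Bond orders and charges are ours, at B3LYP-D3(BJ)/def2-SVP on the geometries of the RGD1 data set; the energies are that set's own, at B3LYP-D3/TZVP; the set assigned the saddle point to this reaction with a trained classifier, and it reports no path followed from it at a DFT level. The data set lists this step in the opposite direction: the side told here as the reactant is the one that it lists as the product, and the barrier told here is counted from the data set's own energies of the saddle point and of that side.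

How high is the climb? The calculation gives a barrier in electronic energy at B3LYP-D3/TZVP in the gas phase (above the reactant as the data set optimised it on its own) that comes to 27.4 kcal/mol.

What does the closure return? The calculation gives a -0.6 kcal/mol reaction energy in electronic energy at B3LYP-D3/TZVP in the gas phase (between the molecules of the two sides, each as the data set optimised it on its own).

And the way back, opening the ring? Here the calculation gives a reverse barrier of 28.0 kcal/mol in electronic energy at B3LYP-D3/TZVP in the gas phase (above the product as the data set optimised it on its own).

Now I go item by item. On the new bond's length: the blind forecast of 2.15 Å for C5-C3 at the transition state is 0.09 Å longer than the calculated value and counts as a hit. On the place of the saddle point: the blind forecast that the transition state would be central holds: the saddle point is central. On the barrier: the blind forecast of 22.0 kcal/mol for the barrier in electronic energy at B3LYP-D3/TZVP in the gas phase (above the reactant as the data set optimised it on its own) lies 5.4 kcal/mol under the calculated value.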